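Look first at what the forecaster could see, and at what it could not. It had the structures, the bonds that change, the level, the medium and the question; it had no number from the calculation. You get the same view now: `O=S(Nc1c(cc(CNC(=O)CCc2ccc(cc2)C(C)(C)C)c[c:5]1[CH:3]=[CH2:1])F)(=O)C.[CH2:6][N:7](C)C>>[CH2:6]([CH2:1][CH:3][c:5]1cc(CNC(CCc2ccc(cc2)C(C)(C)C)=O)cc(c1NS(C)(=O)=O)F)[N:7](C)C`

Read the labels with me. C1 is the methylene end of the vinyl group, C3 is the carbon joined to the ring atom C5, C6 is the radical carbon and N7 is the nitrogen bonded to it. As drawn, C1-C6 forms and C1-C3 becomes a single bond.

The drawing shows an attack of a carbon radical at the methylene end of a vinyl arene.

What would you reason from that alone? The forecaster reasoned that the radical would attack C1 and leave a benzylic radical on C3. The lone pair on N7 should stabilise the attacking radical and raise the barrier somewhat. The developing benzylic delocalization should lower the barrier relative to a plain alkene. The forecaster expected the fluorine and the sulfonamide group to help a nucleophilic radical through polar charge transfer. What about the two partners lying together? The radical should bind weakly on the large substrate. The forecaster reasoned that part of this binding would be lost at the saddle point. The forecaster argued that this loss would add to the barrier. And the forming bond? The forecaster expected an early transition state, with C1-C6 much longer than its final length. The stabilised radical should push that transition state slightly later than for a methyl radical.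

Now you can open the calculation. Barriers start from the two partners' complex, in gas-phase electronic energy. Both energies and geometries are those of the neural network potential OrbMol v2.

How high does the barrier lie, then? The computation gives a 5.1 kcal/mol barrier. The blind guess of 7.5 kcal/mol for the barrier lies 2.4 kcal/mol over the calculated value. The barrier counts from a single arrangement and conformer of the partners, and a lower one may exist.

The step as a whole comes with a -20.2 kcal/mol reaction energy, between the minima at either end.

What do the bonds around the new one look like? The vinyl group has C1-C3 measuring 1.33 Å at the start of the path, a C1-C3 distance of 1.36 Å in the transition structure and a C1-C3 distance of 1.49 Å at the path's end. Its link to the ring has a C3-C5 length of 1.48 Å in the path's first minimum, a C3-C5 distance of 1.45 Å in the transition structure and a C3-C5 distance of 1.41 Å at the product end of the path. On the radical's side, the optimised structures have N7-C6 measuring 1.37 Å at the path's reactant end, an N7-C6 distance of 1.36 Å at the saddle and an N7-C6 distance of 1.45 Å at the product end.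

And the new bond itself? The computation shows C1-C6 measuring 1.56 Å in the path's last minimum and a C1-C6 distance of 2.41 Å at the saddle point. The guess of 2.31 Å for C1-C6 is 0.10 Å shorter than the calculated value. The potential imitates ωB97M-V in def2-TZVPD.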